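Student: What happens to the atoms of this reaction, and what margin do I keep on its barrier for another reaction of the same class?

Tutor: Start with what sits on the reacting atoms as drawn. The nitrile imine `[CH:8]#[N+:1][NH-:3]` carries one hydrogen on C8 and one on N3, and it has no other group. The alkyne `C[Si](C)(C)[C:7]#[CH:6]` has a trimethylsilyl group on C7 and a hydrogen on C6. The whole step reads `[CH:8]#[N+:1][NH-:3].C[Si](C)(C)[C:7]#[CH:6]>>C[Si](C)(C)[c:7]1[cH:8][n:1][nH:3][cH:6]1`. The step drawn here, read from left to right, is a 1,3-dipolar cycloaddition of a nitrile imine to an alkyne.

Take the nitrile imine atom by atom. Its chain runs C8, N1, N3. C8-N1 is drawn as a triple bond and N1-N3 as a single bond. N1 bears a formal positive charge and N3 a formal negative charge. C8 and N3 are the two ends of the chain. In the alkyne, C7-C6 is drawn as a triple bond, and its two carbons are the atoms that meet those two ends.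

Two bonds form. C8-C7 joins the carbon end of the chain to the carbon that bears the trimethylsilyl group. N3-C6 joins the nitrogen end of the chain to the carbon that bears hydrogen. At the saddle point the reacting atoms C8, N1, N3, C6 and C7 form a ring of five atoms.

Every atom of both molecules is still present on the right of the arrow, in `C[Si](C)(C)[c:7]1[cH:8][n:1][nH:3][cH:6]1`. That product has a new five-membered ring of three carbons and two nitrogens and carries no formal charges. C8-N1 and C7-C6 now stand in that ring and are triple no longer. C7 bears the trimethylsilyl group, and C8, C6 and N3 each bear one hydrogen.

Both barriers count from the separated molecules, at B3LYP-D3(BJ)/def2-SVP in the gas phase, with geometries and harmonic frequencies of that level; in this class two molecules meet at the saddle point. Added here is the change in zero-point energy, the energy that a molecule's vibrations keep even at absolute zero. 4.6 kcal/mol in electronic energy, 5.7 kcal/mol with zero-point energy: a correction of +1.1 kcal/mol. Over 108 counted reactions of the class: a median of +0.8 kcal/mol, +0.5 kcal/mol to +1.1 kcal/mol for four in five. A margin of 0.3 kcal/mol around the electronic barrier plus 0.8 kcal/mol took in at least four in five of these reactions: keep it for a further reaction. Here: 4.6 kcal/mol plus 0.8 kcal/mol makes 5.4 kcal/mol, against 5.7 kcal/mol computed: 0.3 kcal/mol apart, inside the margin.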